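Exam question: trace the step `C[N-:2][N+:8]#[C:6]C(F)(F)F.CC(C)([N+](=O)[O-])[CH:9]=[O:4]>>CC(C)([N+](=O)[O-])[C@H:9]1[N:2](C)[N:8]=[C:6](C(F)(F)F)[O:4]1` along its path from the reactant end, and state where its transition state lies and how high its barrier stands.

Answer. At the reactant end stand the two partners, each with its bonds as drawn. In `C[N-:2][N+:8]#[C:6]C(F)(F)F` the atom N2 bears a methyl group and the formal negative charge. N8 is bonded to both N2 and C6 and carries the formal positive charge. C6 is triple-bonded to N8 and holds the trifluoromethyl group. In `CC(C)([N+](=O)[O-])[CH:9]=[O:4]` the carbonyl carbon C9 bears one hydrogen and is double-bonded to O4. C9 is also joined to a carbon that holds two methyl groups and a nitro group.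

The step drawn here, read from left to right, is a 1,3-dipolar cycloaddition of a nitrile imine to a carbonyl group.

The bonds will be followed by their lengths and orders: the bond orders are of Wiberg's kind, in the IAO basis. The structure to reach is `CC(C)([N+](=O)[O-])[C@H:9]1[N:2](C)[N:8]=[C:6](C(F)(F)F)[O:4]1`. Two bonds form, C6-O4 and N2-C9. O4-C9 drops to a single bond, and C6-N8 drops to a double bond. The ring of the product as drawn runs through C9, N2, N8, C6 and O4. In that ring N2 keeps its methyl group, C6 keeps the trifluoromethyl group, and C9 keeps its hydrogen and the carbon with the nitro group. N2 and N8 carry no formal charge in the product as drawn.

Two matters remain open: the position of the transition state and its height. Unless something else is named, an energy here is an electronic energy at B3LYP-D3(BJ)/def2-SVP in the gas phase, and a barrier is counted from the complex of the two partners. The path runs in one stage.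

Where does the transition state lie? The transition state comes at 45% of the stretch of the path in which the bonds change. The pairs to look at there are C6-O4 and N2-C9: at 45% of the stretch of the path in which the bonds change the electronic energy at B3LYP-D3(BJ)/def2-SVP in the gas phase is 8.6 kcal/mol above the complex of the two partners, with C6-O4 at 2.07 Å (bond order 0.25), N2-C9 at 2.13 Å (0.33).

How high is the barrier? The calculation gives an 8.6 kcal/mol barrier in electronic energy above the complex of the two partners at B3LYP-D3(BJ)/def2-SVP in the gas phase. Beside it stands a 10.1 kcal/mol barrier in electronic energy above the complex of the two partners at ωB97M-V/def2-TZVP//B3LYP-D3(BJ)/def2-SVP in the gas phase.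

How far have the two forming bonds come at the transition state? The two forming bonds have made 27% of their change in bond order at the transition state, on average: by that measure (under 40% early, over 60% late) it is early; where it lies on the way, in per cent of the stretch, is another measure.

Beyond the saddle point the pairs to watch stay C6-O4 and N2-C9: at 76% of the stretch of the path in which the bonds change the electronic energy at B3LYP-D3(BJ)/def2-SVP in the gas phase is 7.1 kcal/mol below the complex of the two partners, with C6-O4 at 1.65 Å (bond order 0.74), N2-C9 at 1.81 Å (0.72).

The point at 76% of that stretch is not the path's end: its energy stands 37.9 kcal/mol above the minimum at the product end of the path. The step as drawn comes with a -45.0 kcal/mol reaction energy in electronic energy between the minima at the two ends of the path at B3LYP-D3(BJ)/def2-SVP in the gas phase. For steps of this kind the more reliable ωB97M-V/def2-TZVP puts the reaction energy about 8 kcal/mol lower than B3LYP-D3(BJ)/def2-SVP does, which would make it about -53 kcal/mol for this step.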